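`c1c(ccc(c1)-c1c(-c2ccc(cc2)OC)sc(n1)/N=C(/[N:1]1[CH2:6][CH2:4][O:2][CH2:5][CH2:3]1)N)OC`

A central thiazole ring carries a methoxyphenyl ring on each of its adjacent carbons. Its remaining carbon, the one between sulfur and nitrogen, bears a nitrogen doubly bonded to an amidine carbon, and that carbon holds an amino group and the morpholine ring through N1.

`c1c(ccc(c1)-c1c(-c2ccc(cc2)OC)sc(n1)/N=C(/[N:1]1[CH2:6][CH2:4][O:2][CH2:5][CH2:3]1)N)OC`

The moving part is the morpholine ring, C3-C5-O2-C4-C6-N1, in which N1 is bonded to C3 and C6, O2 is bonded to C5 and C4, and N1 faces O2 across the ring. What happens here is a morpholine ring leaving its chair. This answer gives a forecast from the drawing, then the calculation. OrbMol v2 (a neural network potential) supplied both energies and geometries.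

The forecaster began with O2: oxygen carries no hydrogens, so the eclipsing built up as the chair flattened looked milder around C5 and C4 than in an all-carbon ring, while the short carbon-oxygen bonds seemed to tighten the ring and stiffen its torsions. Taking a plain all-carbon ring as the reference, the forecaster judged that the oxygen alone left the barrier about the same, or raised the twist-boat a little. The key neighbour was the amidine-like carbon on N1, into which the lone pair of N1 delocalised, leaving that nitrogen almost trigonal. A flattened nitrogen already sat partway along the path, with smaller torsions about it, and that was taken to lower the barrier somewhat. The substituent also pressed on the equatorial hydrogens on C3 and C6 in the chair, and twisting seemed to ease this a little, which slightly favoured the end form. The amino group was thought to make at most a weak contact with the ring, and the thiazole and methoxyphenyl groups were set aside as distant spectators. The forecaster therefore settled on a barrier somewhat under that of the plain ring, with the twist-boat well above the chair.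

The potential was trained to match ωB97M-V/def2-TZVPD. The ring sets out as a chair and ends as a twist-boat. The geometry at N1 and the pucker of the whole ring trace this path. The sum of the three bond angles at N1 goes from about 355° in the chair to 360° at the saddle point and to about 360° in the twist-boat. The ring's puckering amplitude goes from 0.54 Å in the chair to 0.59 Å in the transition state and to 0.71 Å in the twist-boat. The zero is the starting minimum, in gas-phase electronic energy. On this scale the ring crosses a barrier of 6.3 kcal/mol. A single starting conformer lies behind the barrier. The guess for the barrier, 9.6 kcal/mol, lay 3.3 kcal/mol too high. The second minimum sits 3.5 kcal/mol above the first, and from there the ring faces a barrier of 2.8 kcal/mol for the way back. For end minus start the guess stood at 5.2 kcal/mol, 1.7 kcal/mol too high. Other ways out of this chair, and the other chair, were not computed.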